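How close can a forecast made from the structures alone come to this step, and where does it go off?

The forecaster saw the drawn structures, the bonds that change, the level and the medium, and it saw no number of the calculation. You can stand in the same place, so look at what it looked at. The step as drawn is `[BH3-:9][NH3+:7].C/[N:8]=[CH:3]/CC(F)F>>[BH2:9][NH2:7].C[NH:8][CH2:3]CC(F)F`. The step drawn here, read from left to right, is a transfer of two hydrogens from an amine borane to an imine. Partner A is `[BH3-:9][NH3+:7]`, which bears H9, H7, N7 and B9, and partner B is `C/[N:8]=[CH:3]/CC(F)F`, which bears C3 and N8. Read the labels slowly. In partner A, B9 carries H9 and N7 carries H7, and these two heavy atoms are bonded to each other, with a formal minus on boron and a formal plus on nitrogen. In partner B, C3 and N8 share a double bond, N8 bears a methyl group, and C3 bears a short chain that ends in a difluoromethyl group. Two bonds form, H7-N8 and H9-C3, and two break, H7-N7 and B9-H9. C3-N8 drops to a single bond.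

Now follow the forecaster from those structures. It reasoned that H9 should go to C3 and H7 should go to N8 in one cyclic move, with no charged intermediate on the way. The forecaster thought that H9 on boron would be a good hydride donor and that H7 on N7 would be fairly acidic. It argued that C3 should be the electrophilic end of the imine and that the difluoromethyl group should pull on it inductively. It reasoned that the methyl group on N8 should help the proton transfer slightly. From these points the forecaster judged the height of the barrier above the encounter complex.

For the geometry, the forecaster reasoned that N8 should accept the proton readily. H7 was expected to stand fairly close to N8 at the transition state. H9 was expected to sit well away from C3 as that carbon rehybridized. In the forecaster's view these thoughts gave a distance for each forming bond. It reasoned that both transfers should stand roughly midway in a moderately exothermic step, and it concluded that the transition state would be central.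

Now to the calculation, beginning with the hydrogen that leaves nitrogen. H7 sits on N7 with an H7-N7 distance of 1.04 Å at the reactant end of the path, and the saddle point has an H7-N7 distance of 1.22 Å at the transition state. At the far end of its journey, the amine has an H7-N8 distance of 1.02 Å at the product end of the path. At the saddle point, the receiving nitrogen shows an H7-N8 distance of 1.38 Å at the transition state. The forecast of 1.30 Å for H7-N8 came out 0.08 Å too short, which counts as a hit.

The other hydrogen comes next. H9 sits on boron with a B9-H9 distance of 1.23 Å at the reactant end of the path, and the saddle point has a B9-H9 distance of 1.37 Å at the transition state. In the optimised product the calculation has an H9-C3 distance of 1.11 Å at the product end of the path. At the saddle point, the receiving carbon shows an H9-C3 distance of 1.47 Å at the transition state. The forecast of 1.52 Å for H9-C3 came out 0.05 Å too long, which counts as a hit.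

How far have the bonds come at that point? Here charges are IAO charges and bond orders are Wiberg bond orders in the IAO basis, at B3LYP-D3(BJ)/def2-SVP. The bond order of H7-N8 at the transition state, 0.37, and that of H9-C3, 0.38, are about the same, and the bond order of H7-N7 at the transition state, 0.53, and that of B9-H9, 0.56, are about the same. The two heavy-atom bonds stand with C3-N8 with a bond order of 1.42 at the transition state and B9-N7 with a bond order of 0.94. Along the path the bonds change in one stage, and along the path H7-N8 and H9-C3 change together. H7-N7 and H7-N8 are about equally far along at the transition state, and at the transition state, B9-H9 and H9-C3 are about equally far along. The step has a synchronicity of 0.96 at the transition state. The four forming and breaking bonds have made 39% of their change in bond order on average at the transition state. The blind forecast that the transition state would be central does not hold: the transition state is early.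

Charge travels across as well: partner A has given up 0.13 e of charge at the transition state, and partner B has taken up 0.13 e of charge at the transition state.

That leaves the energies, and energies are given in electronic energy with zero-point energy at ωB97M-V/def2-TZVP//B3LYP-D3(BJ)/def2-SVP in the gas phase, unless something else is named, and a barrier is counted from the complex of the two partners. Bending the partners into their saddle-point shapes has a price: the electronic distortion energy of partner B at B3LYP-D3(BJ)/def2-SVP in the gas phase, 13.1 kcal/mol, is smaller than that of partner A, 26.9 kcal/mol. Against that price stands an electronic interaction energy of -36.7 kcal/mol between the two distorted partners at the transition state at B3LYP-D3(BJ)/def2-SVP in the gas phase. The step as a whole has a reaction energy in electronic energy with zero-point energy between the minima at the two ends of the path at ωB97M-V/def2-TZVP//B3LYP-D3(BJ)/def2-SVP in the gas phase that comes to -20.4 kcal/mol. Turning to the barrier itself, with the saddle point and the minima on both sides kept as optimised at B3LYP-D3(BJ)/def2-SVP, the barrier in electronic energy with zero-point energy above the complex of the two partners in the gas phase comes to 15.3 kcal/mol at B3LYP-D3(BJ)/def2-SVP, 18.0 kcal/mol at M06-2X/def2-TZVP, 12.3 kcal/mol at PBE0-D3(BJ)/def2-SVP, 14.1 kcal/mol at PBE0-D3(BJ)/def2-TZVP and 20.4 kcal/mol at ωB97M-V/def2-TZVP. The blind forecast of 19.0 kcal/mol for the barrier in electronic energy with zero-point energy above the complex of the two partners at ωB97M-V/def2-TZVP//B3LYP-D3(BJ)/def2-SVP in the gas phase came out 1.4 kcal/mol too low, which counts as a hit.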